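`C[C@@H:1](Oc1ccccc1)[C:6](=O)[N:7]=[N+:8]=[N-:9]>>C[C@@H:1](Oc1ccccc1)[N:7]=[C:6]=O.[N:8]#[N:9]`

`COC[C@H:1](C)[C:6](=O)[N:7]=[N+:8]=[N-:9]>>COC[C@H:1](C)[N:7]=[C:6]=O.[N:8]#[N:9]`

The two reactions shown share their class: either one, taken from left to right as drawn, is a Curtius rearrangement.

The phenoxy member and the methoxymethyl member both start from a single acyl azide: C6 is the carbonyl carbon, bonded to C1 on one hand and to the azide chain N7, N8, N9 on the other. Both end with two molecules on the right-hand side, an isocyanate and a nitrogen molecule made of N8 and N9. Comparing the two sides, one bond is new: C1-N7, which puts the isocyanate nitrogen directly on the carbon skeleton. Two bonds are gone: C1-C6 and N7-N8. C6-N7 rises to a double bond, and N8-N9 rises to a triple bond. The one group that is changed sits on C1. In the phenoxy member it is a phenoxy group, with its oxygen directly on C1 and a benzene ring on that oxygen. In the methoxymethyl member it is a methoxymethyl group, with a methylene carbon directly on C1 and the methoxy oxygen on that methylene. C1 is an atom whose bonds change. In each member the group stands on that atom on both sides: beside C6 on the left-hand side, beside N7 on the right-hand side.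

A reaction energy is, for both members, the difference between the separate, relaxed molecules of the two sides, left-hand side subtracted from right-hand side; lower means more negative or less positive, and a lower member is named only where the two differ by more than 1.0 kcal/mol; reactants and products keep their gas-phase structures, and the solvent model is applied to these in a single-point calculation; the four reaction energies are electronic energies, computed at B3LYP-D3(BJ)/def2-SVP.

Taken in the gas phase, the reaction energy is -48.7 kcal/mol in the phenoxy member's case and -46.1 kcal/mol in the methoxymethyl member's, so that the phenoxy member lies 2.6 kcal/mol lower.

The reaction energies in a conductor-like polarizable continuum model of acetonitrile are -47.6 kcal/mol (the phenoxy member) and -46.1 kcal/mol (the methoxymethyl member): the phenoxy member is lower in reaction energy by 1.5 kcal/mol.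

Run the methoxymethyl member's reaction forwards and the phenoxy member's backwards, on paper: the energy of that exchange is the methoxymethyl member's reaction energy less the phenoxy member's.

The shifts from the gas phase to the conductor-like model of acetonitrile are +1.1 kcal/mol (the phenoxy member) and 0.0 kcal/mol (the methoxymethyl member); that takes the difference from +2.6 kcal/mol to +1.5 kcal/mol: a change of 1.1 kcal/mol.

The count for this class covers 297 pairs built from 203 reactions: 0.4 kcal/mol is the median size of a difference's change, 0.6 kcal/mol that of a reaction energy's shift; in eight pairs out of ten the change is 0.9 kcal/mol or less; 148 pairs can be ranked in the gas phase, and in the conductor-like model of acetonitrile the ranking is unchanged in 124, reversed in none and lost, as too close, in 24; this pair was itself counted.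

Given a further pair from this class, take the difference as it stands in the gas phase and use that value in the conductor-like model of acetonitrile: eight pairs out of ten stay within 0.9 kcal/mol; the lower member stays the lower in 124 of 148 pairs that can be ranked; one reaction energy alone shifts by 0.6 kcal/mol in the median, more than the 0.4 kcal/mol of a difference but short of double; the 0.9 kcal/mol reflects how the differences scatter, not how accurate the continuum model is.

Held against that rule, this pair's difference changes by 1.1 kcal/mol, outside the rule's 0.9 kcal/mol; in the gas phase as in the conductor-like model of acetonitrile, the lower reaction energy belongs to the phenoxy member.

How often such an estimate holds was counted on some computed cases of the class; for further cases it may hold less often.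

B3LYP-D3(BJ)/def2-SVP puts the gas-phase reaction energies too high: on the same geometries ωB97M-V/def2-TZVP gives -58.0 kcal/mol for the phenoxy member and -55.1 kcal/mol for the methoxymethyl member.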